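I start with what is drawn. One partner is `Br[C:9]#[N+:1][O-:8]`. It is a chain of three reacting atoms, C9, N1 and O8. C9 carries the bromine. N1 has a formal positive charge and O8 a formal negative one. The other partner is `C=CCOC(=O)[CH:4]=[CH2:5]`. It has two alkene units. The one that reacts is C4-C5. C4 is bonded to the carbonyl carbon of the ester group, and C5 is a methylene end. The allyl group on the ester oxygen keeps its own double bond on both sides of the arrow. I leave it alone.

Now the product, `C=CCOC(=O)[C@@H:4]1[C:9](Br)=[N:1][O:8][CH2:5]1`. I read round the ring: C4, C9, N1, O8, C5, and back to C4. That is a ring of five atoms. The ester group stays on C4 and the bromine stays on C9. The carbon with the bromine has joined the carbon with the ester, and the oxygen has joined the methylene end.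

I list the changes. C9-C4 forms. O8-C5 forms. C9-N1 is drawn triple in the reactant and double in the product. C4-C5 drops to a single bond. Two new bonds, then, and the reacting atoms form a ring of five atoms at the transition state, with the ester carbonyl group s-cis to the reacting C4-C5 double bond.

My questions are these. Where do the atoms stand at the start of the stretch in which the bonds change? Where on that stretch is the transition state? How do the two new bonds compare there? How high is the barrier?

Two conventions are needed. For the bonds, by bond order is meant the Wiberg bond order in the IAO basis, by charge the IAO charge. For the energies, the level is B3LYP-D3(BJ)/def2-SVP in the gas phase and the energies are given in electronic energy, unless something else is named; a barrier is counted from the complex of the two partners.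

I walk the path from the reactant end. I look at the two gaps, from C9 to C4 and from O8 to C5. The calculation finds that at 1% of the stretch of the path in which the bonds change the electronic energy at B3LYP-D3(BJ)/def2-SVP in the gas phase is 5.8 kcal/mol above the complex of the two partners, with C9-C4 at 2.68 Å (bond order 0.04), O8-C5 at 2.56 Å (0.06).

Next I want the top of the path. On its location, the transition state lies at 35% of the stretch of the path in which the bonds change. Judged by how far the bond changes have come, the transition state is early. As for the two new bonds, at the transition state, O8-C5 and C9-C4 are about equally far along.

I move past the top and look at the same two gaps again. There, at 50% of the stretch of the path in which the bonds change the electronic energy at B3LYP-D3(BJ)/def2-SVP in the gas phase is 8.1 kcal/mol above the complex of the two partners, with C9-C4 at 2.12 Å (bond order 0.44), O8-C5 at 2.10 Å (0.42).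

How many stages does the path have? The path runs in one stage.

The height remains. The path's own top corresponds to a barrier in electronic energy above the complex of the two partners at B3LYP-D3(BJ)/def2-SVP in the gas phase that comes to 10.8 kcal/mol. A single-point energy on the same geometries yields a barrier in electronic energy above the complex of the two partners at ωB97M-V/def2-TZVP//B3LYP-D3(BJ)/def2-SVP in the gas phase that comes to 13.6 kcal/mol.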